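Start with the drawing: `C1C[C@@H]2[C@@H](CCCC2)C[C@H]1Cc1c(c(OC[CH:6]=[CH2:4])[c:1]c(c1O)O)O>>C1CC[C@H]2[C@@H](C1)C[C@H](CC2)Cc1c(c2[c:1](c(O)c1O)[CH2:4][CH:6]CO2)O`. C1 is the ring carbon that bears the radical. One neighbour of C1 carries a hydroxyl group, and the other carries the ether oxygen of the allyl group. C4 is the terminal alkene carbon of that allyl group, and C6 is its inner alkene carbon.

Which bonds change? C4-C1 forms, and C4-C6 becomes single. In the product, C6 bears the unpaired electron.

The drawing shows a six-membered ring closure by an aryl radical on an allyl group.

How long should the forming bond be at the saddle point? The forecaster reasoned that a very reactive aryl radical, trading a pi bond for a strong carbon-carbon sigma bond, would give a strongly exothermic step with an early transition state. The forming bond should therefore be long there.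

What would make up the barrier? The forecaster judged the tether to be the main source. Folding the allyl chain to bring C4 toward C1 should add to the very small barrier of an addition between separate molecules. The forecaster argued that freezing the rotations of the allyl chain would add a further cost in free energy.

Now the transition state. The alkene bond shows C4-C6 at 1.32 Å at the path's reactant end, then C4-C6 measuring 1.35 Å in the transition structure. The new bond appears with C4-C1 at 2.32 Å at the transition state.

The forecast of 2.27 Å for C4-C1 proved 0.05 Å too short.

For comparison, the optimised product has C4-C1 at 1.51 Å at the product end and C4-C6 measuring 1.48 Å in the path's last minimum.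

Energies come next: the zero is the starting minimum, with gas-phase free energy (298 K and 1 atm, low modes after Grimme).

The neural network potential OrbMol v2 gave both geometries and energies.

What is the barrier? The computation gives a barrier of 6.7 kcal/mol. The path was traced from a single initial conformer.

The blind guess of 9.0 kcal/mol for the barrier turned out 2.3 kcal/mol too high.

Where does the step end? The closure comes out at a reaction energy of -38.3 kcal/mol, between the minima at either end. The potential stands in for ωB97M-V with def2-TZVPD.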